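What does it take for `C=[N:3][C:1](=O)[NH:6][C:7](=C)C>>C=[N:3][C:7](=C)C.O=[C:1]=[NH:6]` to go, and how high is its barrier?

Begin with the bonds to be made and broken: C7-N3 forms, while N6-C7 and C1-N3 break. The steps classed with this one are steps that start from one molecule, taken from a public data set and computed anew; they share one pattern of bonds with it: a carbon-nitrogen bond forms, two carbon-nitrogen bonds break and a carbon-nitrogen single bond becomes a double bond. For the class it counts which bonds change and which of them share an atom, nothing else in the molecule; no member has more than 10 non-hydrogen atoms.

Now read the molecule at the start, `C=[N:3][C:1](=O)[NH:6][C:7](=C)C`. Its middle carbon is the carbonyl carbon C1, which carries the oxygen and is bonded to two nitrogens. One of them is N3, an imine nitrogen with a double bond to a methylene carbon. The other is N6, which bears one hydrogen and links C1 to C7. C7 is an alkene carbon: it carries a methyl group and a double bond to a terminal methylene. As drawn, C1 and N6 stand on the chain between N3 and C7. At the saddle point the four reacting atoms N3, C1, N6 and C7 form a ring of four atoms. The step ends in two molecules. In `C=[N:3][C:7](=C)C`, N3 now bears the methylene carbon and C7, and C7 bears N3, the methyl group and the methylene. In `[NH:6]=[C:1]=O`, N6-C1 rises to a double bond: C1 now bears two double bonds, one to the oxygen and one to N6, and N6 bears C1 and its hydrogen.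

Measured from the minimum at the reactant end of the path, the two barriers share one level, B3LYP-D3(BJ)/def2-SVP, which also gave geometries and harmonic frequencies; the gas counts as ideal, 1 atm, 298.15 K; in this class one molecule passes through the saddle point. From electronic to Gibbs free energy a barrier adds three changes: zero-point energy, thermal enthalpy, and entropy times minus the temperature. This step's barrier: 63.4 kcal/mol in electronic energy, 61.7 kcal/mol in free energy; the correction is -1.7 kcal/mol. -1.9 kcal/mol is the median correction over 156 of the class's steps, and -3.6 kcal/mol to -0.6 kcal/mol holds four in five of them; the step told here lies inside that range. With only the electronic barrier of a further step in hand: take off 1.9 kcal/mol, keep 1.7 kcal/mol as margin; at least four of five counted steps lay inside. Here: 61.5 kcal/mol with the median correction, 61.7 kcal/mol by the calculation: 0.2 kcal/mol apart, inside the margin.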